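In `C[C:8]#[N+:4][C-:3](c1ccccc1F)[CH:6]=[C:7](C)[CH3:9]>>C/[CH:8]=[N:4]/[C:3](c1ccccc1F)=[CH:6]\[C:7](C)=[CH2:9]`, the H9-C8 bond has to be made and the H9-C9 bond broken. The step drawn here, read from left to right, is a [1,6] shift of hydrogen from a methyl group, cis to the dipole on the far carbon of the vinyl group, to the nitrile carbon of a C-vinyl nitrile ylide, giving a 2-azatriene. The reactant is neutral overall and carries two formal charges, a positive one on N4 and a negative one on C3. N4 stands between C3 and C8, and a carbon-nitrogen triple bond joins it to C8, which bears a methyl group and, on this side of the arrow, no hydrogen. C3 bears C6 and a fluorophenyl group, whose fluorine stands on the ring carbon next to the one bonded to C3. C6 holds one hydrogen and is double-bonded to C7. C7 carries two methyl groups, and the carbon of one of them, C9, holds H9 beside two further hydrogens. The product carries no formal charges. It is an open chain of six atoms, C8, N4, C3, C6, C7 and C9, in which three double bonds alternate with single bonds, with nitrogen in the second position. C9-C7 rises to a double bond and C6-C3 rises to a double bond, while C7-C6 drops to a single bond. C9 has two hydrogens left and forms a methylene end. At the other end of the chain, C8 bears the former H9 next to its methyl group, and the carbon-nitrogen link there is drawn as a double bond. Reaction energies are differences between the reactant and the product, each at its lowest located minimum; the geometries come from B3LYP-D3(BJ)/def2-SVP and stay the same at both levels; the energies are electronic, in the gas phase. For this step the calculation gives a reaction energy of -20.1 kcal/mol at B3LYP-D3(BJ)/def2-SVP and of -24.6 kcal/mol at ωB97M-V/def2-TZVP, a shift of -4.5 kcal/mol. For this class (166 counted steps), the shift has its median at -4.0 kcal/mol; -5.5 kcal/mol to -2.6 kcal/mol holds eight of ten; this step is among those counted and lies inside that span. With a further step of this class in hand, its reaction energy at B3LYP-D3(BJ)/def2-SVP less 4.0 kcal/mol stands for the one at ωB97M-V/def2-TZVP, allowing 1.5 kcal/mol, as far as that span reaches from the median; that margin is on the change of level alone. On this step: -20.1 kcal/mol less 4.0 kcal/mol gives -24.1 kcal/mol; the calculation at ωB97M-V/def2-TZVP has -24.6 kcal/mol, 0.5 kcal/mol away, inside the margin; if the 4.0 kcal/mol is left out, the gap comes to 4.5 kcal/mol.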